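`COC(=O)[C:5]1=[C:2](c2ccco2)[C@@H:7]2O[C@H:4]1[CH:8]=[CH:6]2`

Study notes, the furyl ester case. The ester group sits on C5 and the furyl ring on C2, and C5 and C2 are joined by the drawn double bond. C2 is bonded to the bridgehead C7, and C5 to the bridgehead C4. An oxygen links C4 and C7. A second link runs through C8 and C6, which are joined by a double bond: C4 carries C8 and C7 carries C6. C4, C7, C8 and C6 each carry one hydrogen.

As drawn: `COC(=O)[C:5]1=[C:2](c2ccco2)[C@@H:7]2O[C@H:4]1[CH:8]=[CH:6]2>>COC(=O)[c:5]1[c:2](-c2ccco2)[cH:7]o[cH:4]1.[CH:6]#[CH:8]`

As drawn, from left to right, this step is a retro-Diels-Alder loss of an alkyne from a 7-oxanorbornadiene to a furan.

C7-C6 and C4-C8 are the two bonds that break. C8 and C6 leave as the alkyne `C#C`, and the rest remains as the furan `COC(=O)c1cocc1-c1ccco1`.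

Now what one would expect from these structures alone. The forecaster reasoned that the step should run in one stage, on the mistaken premise that a stepwise cleavage would give a diradical or zwitterion with nothing to stabilise it; in fact a radical or cation left on C4 or C7 would be allylic and next to the oxygen. The forecaster argued that the electron pair of C4-C8 would flow into a developing C4-C5 double bond conjugated with the ester carbonyl. It reasoned that the C2 side with the furyl group would be more electron-rich and that C7-C6 would lag. The forecaster concluded that C4-C8 would change before C7-C6. The forecaster judged that the gain from the new furan ring would leave the step roughly thermoneutral or mildly exothermic, so the transition state should sit near the middle of the path. The forecaster reasoned that the oxygen bridge would weaken the framework and that the barrier should be lower than in all-carbon analogues.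

Now the calculation. Energies are given in electronic energy at B3LYP-D3(BJ)/def2-SVP in the gas phase, unless something else is named, and a barrier is counted from the minimum at the reactant end of the path. The charges are IAO charges and the bond orders are of Wiberg's kind, in the IAO basis.

On the climb, C7-C6 and C4-C8 are the bonds to watch: 49% into the stretch of the path in which the bonds change, the electronic energy at B3LYP-D3(BJ)/def2-SVP in the gas phase stands at 39.7 kcal/mol above the minimum at the reactant end of the path; C7-C6 is 2.14 Å long (bond order 0.43), C4-C8 is 2.11 Å long (0.45).

Where does the transition state lie? The transition state lies at 54% of the stretch of the path in which the bonds change. The blind forecast that the transition state would be central does not hold: judged by how far the bond changes have come, the transition state is late.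

The climb comes to a 40.0 kcal/mol barrier in electronic energy above the minimum at the reactant end of the path at B3LYP-D3(BJ)/def2-SVP in the gas phase. Beside it stands a 43.7 kcal/mol barrier in electronic energy above the minimum at the reactant end of the path at ωB97M-V/def2-TZVP//B3LYP-D3(BJ)/def2-SVP in the gas phase. The blind forecast of 32.0 kcal/mol for the barrier in electronic energy above the minimum at the reactant end of the path at B3LYP-D3(BJ)/def2-SVP in the gas phase came out 8.0 kcal/mol too low.

And do C7-C6 and C4-C8 change one after the other? The blind forecast that C4-C8 would change before C7-C6 along the path does not hold: along the path C7-C6 and C4-C8 change together. C7-C6 reaches half of its change at 45% of the stretch of the path in which the bonds change, and C4-C8 reaches half of its change at 46% of that stretch.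

As for the shape of the profile, the blind forecast that the path would run in one stage holds: the path runs in one stage.

Then C7-C6 and C4-C8 once more: 100% into the stretch of the path in which the bonds change, the electronic energy at B3LYP-D3(BJ)/def2-SVP in the gas phase stands at 25.2 kcal/mol above the minimum at the reactant end of the path; C7-C6 is 2.64 Å long (bond order 0.05), C4-C8 is 2.62 Å long (0.05).

At 100% of that stretch the path is not yet at its end: the energy there lies 9.3 kcal/mol above the minimum at the product end of the path. The step carries a 15.9 kcal/mol reaction energy in electronic energy between the minima at the two ends of the path at B3LYP-D3(BJ)/def2-SVP in the gas phase. The blind forecast that the step would be roughly thermoneutral or mildly exothermic does not hold at this level: the step is endothermic.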